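Both reactions start from the same aryl azide, `[N-]=[N+]=Nc1cccc(F)c1`, and both join it to a terminal alkyne whose internal carbon bears a methylene group. As drawn for the trifluoromethoxy member, the reaction is `Fc1cccc([N:8]=[N+:9]=[N-:6])c1.FC(F)(F)OC[C:5]#[CH:2]>>Fc1cccc(-[n:8]2[n:9][n:6][cH:2][c:5]2COC(F)(F)F)c1`. Two bonds form, N8-C5 and N6-C2. The product carries a five-membered triazole ring, with the aryl group on N8 and the methylene group on C5.

One thing differs: the group on that methylene. The trifluoromethoxy member has the trifluoromethoxy group there, and the difluoromethyl member, with the alkyne `[CH:2]#[C:5]CC(F)F`, has a difluoromethyl group. Neither group gains or loses a bond. Each is attached to the methylene carbon, and that carbon is bonded to C5, an atom that gains a bond. What does this exchange, at one remove from the reacting atoms, do to the barrier? And what differs at the transition state, at C5 or beyond it?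

Throughout, the level is ωB97M-V/def2-TZVP//B3LYP-D3(BJ)/def2-SVP in the gas phase, the energies are given in electronic energy and a barrier is counted from the separated molecules, unless something else is named. In the calculation, from the trifluoromethoxy member to the difluoromethyl member the barrier in electronic energy above the separated molecules at ωB97M-V/def2-TZVP//B3LYP-D3(BJ)/def2-SVP in the gas phase goes up by 1.4 kcal/mol, from 18.3 kcal/mol to 19.7 kcal/mol.

Now the transition states. Here the charges are IAO charges and the bond orders are of Wiberg's kind, in the IAO basis, at B3LYP-D3(BJ)/def2-SVP. Along the path, the transition state is early in both members. The exchanged group hangs on the methylene at C5. The questions begin at N8-C5, the new bond at that carbon, and then pass to N6-C2 at the terminal carbon. How far has each bond come, and what charge sits on its nitrogen end? The two members are about the same in the share of its change in bond order that N8-C5 has made, the share of its change in bond order that N6-C2 has made, the charge on N8 and the charge on N6, all at the transition state.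

The carbon ends remain. The charge on C5 at the transition state of the trifluoromethoxy member, -0.04 e, is more negative than that at the transition state of the difluoromethyl member, 0.00 e. At the terminal carbon, the trifluoromethoxy member has a charge of -0.19 e on C2 at the transition state of the trifluoromethoxy member, and the difluoromethyl member has a charge of -0.21 e on C2 at the transition state of the difluoromethyl member.

Where does each step end? The reaction energy in electronic energy between the separate, relaxed molecules of the two sides at ωB97M-V/def2-TZVP//B3LYP-D3(BJ)/def2-SVP in the gas phase for the trifluoromethoxy member, -73.3 kcal/mol, is lower than that for the difluoromethyl member, -70.6 kcal/mol. Of the two barriers, finally, the barrier in electronic energy above the separated molecules at B3LYP-D3(BJ)/def2-SVP in the gas phase for the difluoromethyl member, 13.8 kcal/mol, is higher than that for the trifluoromethoxy member, 11.8 kcal/mol.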